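`C[N:8]=[N+:9]=[N-:1].C/[CH:4]=[CH:3]/[N+](=O)[O-]`

The ring in which the bonds change holds five atoms: N8, N9 and N1 from the azide, C3 and C4 from the alkene. The labels on these atoms stand in the reaction as drawn, `C[N:8]=[N+:9]=[N-:1].C/[CH:4]=[CH:3]/[N+](=O)[O-]>>C[N:8]1[N:9]=[N:1][C@@H:4](C)[C@@H:3]1[N+](=O)[O-]`. As drawn, from left to right, this step is a 1,3-dipolar cycloaddition of an azide to an alkene.

In the azide `C[N:8]=[N+:9]=[N-:1]`, N8 carries a methyl group, N9 is the central nitrogen with a formal positive charge, and N1 is the terminal nitrogen with a formal negative charge. In the alkene `C/[CH:4]=[CH:3]/[N+](=O)[O-]`, C3 bears the nitro group, C4 bears a methyl group, and a double bond joins the two carbons. Two bonds form, N8-C3 and N1-C4. Each joins one end of the chain of three nitrogens to one carbon of the double bond, so chain and carbons close into a ring. C3-C4 drops to a single bond, and N8-N9 drops to a single bond as well. N9-N1 is drawn double on both sides. The product `C[C@@H:4]1[N:1]=[N:9][N:8](C)[C@H:3]1[N+](=O)[O-]` is a five-membered ring of three nitrogens and two carbons, and the formal charges of the azide are gone from it. In that ring, N8 is bonded to N9, to C3 and to its methyl group, and N1 is bonded to N9 and C4. C3 keeps the nitro group and C4 keeps its methyl group.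

Energies and bond orders enter from here on. The setting, unless another is named: electronic energy, B3LYP-D3(BJ)/def2-SVP, the gas phase, with a barrier measured from the complex of the two partners. The bond orders are of Wiberg's kind, in the IAO basis.

The atoms to look at on the path are the two pairs that must bond, N8 with C3 and N1 with C4. 3% into the stretch of the path in which the bonds change, the electronic energy at B3LYP-D3(BJ)/def2-SVP in the gas phase stands at 8.7 kcal/mol above the complex of the two partners; N8-C3 is 2.54 Å long (bond order 0.05), N1-C4 is 2.50 Å long (0.07).

Where does the transition state lie? 45% of the stretch of the path in which the bonds change lies before the transition state. Judged by how far the bond changes have come at the transition state, 37% on average (under 40% early, over 60% late), the transition state is early; the per cent of the stretch says where it lies on the way, which is another measure.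

How high does it stand? The calculation gives a barrier of 20.3 kcal/mol above the complex of the two partners, in electronic energy at B3LYP-D3(BJ)/def2-SVP in the gas phase. Beside that figure stands a barrier of 23.3 kcal/mol above the complex of the two partners, in electronic energy at ωB97M-V/def2-TZVP//B3LYP-D3(BJ)/def2-SVP in the gas phase. The path has a single stage.

On the descent from the transition state, the bonds to look at are again N8-C3 and N1-C4. 77% into the stretch of the path in which the bonds change, the electronic energy at B3LYP-D3(BJ)/def2-SVP in the gas phase stands at 4.1 kcal/mol above the complex of the two partners; N8-C3 is 1.78 Å long (bond order 0.75), N1-C4 is 1.68 Å long (0.83). From the point at 77% of that stretch the energy has 24.9 kcal/mol yet to fall to the minimum at the product end of the path. The step has a reaction energy that comes to -20.8 kcal/mol between the minima at the two ends of the path, in electronic energy at B3LYP-D3(BJ)/def2-SVP in the gas phase.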